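At the reactant end of the path the molecule is the one on the left of the reaction as drawn: `Fc1cccc([C:7]#[N+:6][CH-:8]/[CH:4]=[CH:9]\[CH3:1])c1>>Fc1cccc(/[CH:7]=[N:6]/[CH:8]=[CH:4]\[CH:9]=[CH2:1])c1`. Reading along that left side, C7 carries a benzene ring with a fluorine atom meta to it and is triply bonded to N6. N6 bears the formal positive charge and is joined to C8, which bears the formal negative charge and one hydrogen atom. C8 is joined to C4, C9-C4 is a double bond, and C8 and C1 stand cis across it. C1 closes the chain as a methyl carbon, and H1 is one of its three hydrogen atoms.

The right side carries no formal charge. There the former H1 stands on C7, which is doubly bonded to N6, and the chain ends in a methylene group at C1. Two bonds to hydrogen are at stake: H1-C1 breaks and H1-C7 forms. In the same step C1-C9 rises to a double bond, C4-C8 rises to a double bond and C9-C4 drops to a single bond. The hydrogen atom moves between the two ends of a six-atom chain: C1, C9, C4, C8, N6 and C7. The step drawn here, read from left to right, is a [1,6] shift of hydrogen from a methyl group, cis to the dipole on the far carbon of the vinyl group, to the nitrile carbon of a C-vinyl nitrile ylide, giving a 2-azatriene.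

For all that comes, unless something else is named, barriers are counted from the minimum at the reactant end of the path and given in electronic energy, in the gas phase, at B3LYP-D3(BJ)/def2-SVP, and the bond orders are of Wiberg's kind, in the IAO basis. In the calculation the atom to watch is H1, with its two neighbours C1 and C7. 6% into the stretch of the path in which the bonds change, the electronic energy at B3LYP-D3(BJ)/def2-SVP in the gas phase stands at 4.2 kcal/mol above the minimum at the reactant end of the path; H1-C7 is 2.10 Å long (bond order 0.05), H1-C1 is 1.11 Å long (0.90).

Where does the transition state lie? The transition state is reached at 61% of the stretch of the path in which the bonds change. And how high does it stand? The climb comes out as a barrier of 10.4 kcal/mol above the minimum at the reactant end of the path, in electronic energy at B3LYP-D3(BJ)/def2-SVP in the gas phase. Beside it stands a barrier of 13.3 kcal/mol above the minimum at the reactant end of the path, in electronic energy at ωB97M-V/def2-TZVP//B3LYP-D3(BJ)/def2-SVP in the gas phase.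

How far have the two bonds to H1 come at that point, and does that make the transition state early, central or late? Early or late is judged here by the bond orders: on average the two forming and breaking bonds have come 41% of their way at the transition state (early under 40%, late over 60%), which makes it central; the place on the way, in per cent of the stretch, is a second measure. Along the path the bonds change in one stage.

The bonds to look at now are H1-C7 and H1-C1. 76% into the stretch of the path in which the bonds change, the electronic energy at B3LYP-D3(BJ)/def2-SVP in the gas phase stands at 2.2 kcal/mol above the minimum at the reactant end of the path; H1-C7 is 1.15 Å long (bond order 0.75), H1-C1 is 1.63 Å long (0.17). The point at 76% of that stretch is not the path's end: its energy stands 20.8 kcal/mol above the minimum at the product end of the path. The step comes with a -18.6 kcal/mol reaction energy between the minima at the two ends of the path, in electronic energy at B3LYP-D3(BJ)/def2-SVP in the gas phase.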